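I start with what the forecaster had in front of it. It saw the structures and the bonds that change. It saw no number from the calculation. So I start from the drawing too. The step as drawn is `Br[C:9]#[N+:2][O-:3].O=C(Oc1ccccc1)[CH:6]=[CH2:7]>>O=C(Oc1ccccc1)[C@@H:6]1[O:3][N:2]=[C:9](Br)[CH2:7]1`. As drawn, from left to right, this step is a 1,3-dipolar cycloaddition of a nitrile oxide to an alkene. Partner A is `[O-:3][N+:2]#[C:9]Br`, which bears N2, O3 and C9, and partner B is `[CH2:7]=[CH:6]C(=O)Oc1ccccc1`, which bears C6 and C7.

I read the drawing atom by atom. C9 is bonded to the bromine and, by a triple bond, to N2. N2 carries the positive charge, and O3 carries the negative one. In the other partner C6 and C7 share a double bond. C7 is the methylene end. C6 carries the ester group, and the ester oxygen carries a phenyl ring. Two bonds must form: C9-C7 and O3-C6. C7-C6 drops to a single bond, and C9-N2 drops from a triple to a double bond. The product ring holds O3, N2, C9, C7 and C6, which makes five atoms. The bromine stays on C9.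

I want three things from the structures alone: two lengths, the place of the transition state, and a barrier. Now the forecaster's reasoning. The forecaster mistakenly reasoned that the ester group would make C7 the nucleophilic end and leave C6 the electrophilic carbon, when in fact the ester, a π acceptor, makes C7 the electrophilic end. It reasoned that the bromine would make C9 more electrophilic. The forecaster expected C9 to reach for C7 first. It expected the carbon-carbon bond to run ahead of the carbon-oxygen bond at the transition state. The forecaster judged that one long bond would leave the geometry nearer the reactants than the product. It concluded that the transition state would be early. For the barrier, the forecaster reasoned that a more electrophilic dipole would pair well with C7, which it had mistaken for the nucleophilic end. It judged that this pairing would ease the climb.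

Now I turn to the calculation. At its saddle point the reacting atoms form a ring of five atoms. The arrangement there is s-cis, with the carbonyl oxygen of the ester group on the same side of its bond to C6 as the double bond C7-C6.

I take the carbon-carbon contact now. The optimised structure has a C9-C7 distance of 2.21 Å at the transition state. The forecast of 2.20 Å for C9-C7 proved 0.01 Å too short, which counts as a hit. For scale, I note a C9-C7 distance of 1.51 Å at the product end of the path.

Next I turn to the carbon-oxygen contact. The saddle point has an O3-C6 distance of 2.46 Å at the transition state. The forecast of 2.50 Å for O3-C6 proved 0.04 Å too long, which counts as a hit. Beside it I set an O3-C6 distance of 1.46 Å at the product end of the path.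

How far have the bonds come? The bond orders are of Wiberg's kind, in the IAO basis and the charges are IAO charges, at B3LYP-D3(BJ)/def2-SVP. The new contacts show C9-C7 with a bond order of 0.28 at the transition state and O3-C6 with a bond order of 0.16. Inside the partners I find C9-N2 with a bond order of 2.08, C7-C6 with a bond order of 1.65 and O3-N2 with a bond order of 1.44. I commit to progress figures next. C9-C7 has made 28% of its change in bond order, and O3-C6 has made 18% of its change in bond order. The two forming bonds have made 23% of their change in bond order on average. The pair shows a synchronicity of 0.77 at the transition state. The blind forecast that the transition state would be early holds: the transition state is early.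

How many stages does the path take? Along the path the bonds change in one stage.

The energy remains. For the energies, what follows is electronic energy at ωB97M-V/def2-TZVP on geometries from B3LYP-D3(BJ)/def2-SVP in the gas phase, with each barrier counted from the complex of the two partners, wherever nothing else is named. The whole step carries a -48.4 kcal/mol reaction energy in electronic energy between the minima at the two ends of the path at ωB97M-V/def2-TZVP//B3LYP-D3(BJ)/def2-SVP in the gas phase. To reach the saddle point, the complex needs a barrier of 13.1 kcal/mol in electronic energy above the complex of the two partners at ωB97M-V/def2-TZVP//B3LYP-D3(BJ)/def2-SVP in the gas phase. The blind forecast of 11.5 kcal/mol for the barrier in electronic energy above the complex of the two partners at ωB97M-V/def2-TZVP//B3LYP-D3(BJ)/def2-SVP in the gas phase proved 1.6 kcal/mol too low, which counts as a hit.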